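The forecaster could see the drawing of the step, the level of theory and which bonds change, and it could see no number from the calculation. The step as drawn is `COC(=O)[C:6]1=[CH:9][C@@H:10]2[C:7](=O)[O:3][C@H:4]1[CH:2]=[C:1]2C1CC1>>COC(=O)[c:6]1[cH:9][cH:10][c:1](C2CC2)[cH:2][cH:4]1.O=[C:7]=[O:3]`. As drawn, from left to right, this step is a retro-Diels-Alder loss of carbon dioxide from the bicyclic adduct of a 2-pyrone and an alkyne.

Read the reactant atom by atom. C6, C9, C10, C1, C2 and C4 make a six-membered carbon ring, with one double bond between C6 and C9 and another between C1 and C2. The methyl ester group sits on C6 and the cyclopropyl group on C1. A two-atom bridge spans the ring: C10 carries the carbonyl carbon C7, C7 carries the oxygen O3, and O3 is joined to C4. C10 and C4 each hold one hydrogen, and these are the two ring atoms that anchor the bridge. Two bonds break, C10-C7 and C4-O3. The bridge leaves as carbon dioxide, `O=C=O`, and the six ring carbons stay behind as the benzene ring of `COC(=O)[c:6]1[cH:9][cH:10][c:1](C2CC2)[cH:2][cH:4]1`. In that product the ester group and the cyclopropyl group stand across the ring from each other, on C6 and C1. A chemist with only this drawing has three things to ask: how high the barrier is, how far each of the two bonds has stretched at the transition state, and where on the path that transition state lies.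

The forecaster reasoned that the new benzene ring and the release of a very stable small molecule would make the step strongly exergonic. It reasoned that a step so steeply downhill should reach its transition state early. The two breaking bonds should then be only moderately stretched beyond their normal lengths. The forecaster argued that C4-O3 would be the weaker bond of the two and the more polarizable. It expected C4-O3 to stand longer than C10-C7 at the transition state. The forecaster guessed a figure for the barrier and a figure for each of the two stretched bonds.

Now the computed structures. For the carbon-carbon bond of the bridge the calculation has C10-C7 at 1.55 Å at the reactant end of the path and C10-C7 at 1.72 Å at the transition state. The forecast of 2.15 Å for C10-C7 was 0.43 Å too long. The carbon-oxygen bond on the other side of the bridge comes with C4-O3 at 1.47 Å at the reactant end of the path and C4-O3 at 1.93 Å at the transition state. The forecast of 2.30 Å for C4-O3 was 0.37 Å too long.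

Next comes the question of height. What follows is free energy (low modes after Grimme, 1 M) at ωB97M-V/def2-TZVP on geometries from B3LYP-D3(BJ)/def2-SVP in the gas phase wherever nothing else is named, with each barrier counted from the minimum at the reactant end of the path. Across the step the calculation gives a reaction energy of -50.1 kcal/mol in free energy (low modes after Grimme, 1 M) between the minima at the two ends of the path at ωB97M-V/def2-TZVP//B3LYP-D3(BJ)/def2-SVP in the gas phase. On the way lies a barrier of 15.5 kcal/mol in free energy (low modes after Grimme, 1 M) above the minimum at the reactant end of the path at ωB97M-V/def2-TZVP//B3LYP-D3(BJ)/def2-SVP in the gas phase. The blind forecast of 23.0 kcal/mol for the barrier in free energy (low modes after Grimme, 1 M) above the minimum at the reactant end of the path at ωB97M-V/def2-TZVP//B3LYP-D3(BJ)/def2-SVP in the gas phase was 7.5 kcal/mol too high.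

What remains is the place of the transition state on the path. By bond order is meant the Wiberg bond order in the IAO basis, by charge the IAO charge, at B3LYP-D3(BJ)/def2-SVP. For the two breaking bonds, the bond order of C10-C7 at the transition state, 0.67, is larger than that of C4-O3, 0.45. The two ring bonds drawn double in `COC(=O)[C:6]1=[CH:9][C@@H:10]2[C:7](=O)[O:3][C@H:4]1[CH:2]=[C:1]2C1CC1` show a C9-C6 bond order of 1.64 at the transition state and a C1-C2 bond order of 1.63. Of the four ring bonds drawn single, the pair at C10 shows a C10-C9 bond order of 1.11 and a C10-C1 bond order of 1.06. The pair at C4 shows a C6-C4 bond order of 1.12 and a C4-C2 bond order of 1.20. Inside the leaving bridge the calculation has an O3-C7 bond order of 1.40. The path runs in one stage. C10-C7 stands at 25% of its change in bond order at the transition state, and C4-O3 stands at 49% of its change in bond order. On average the two breaking bonds stand at 37% of their change in bond order. The blind forecast that the transition state would be early holds: the transition state is early.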